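Begin with the drawing, and look at which groups sit on or next to the reacting atoms: `CC(=O)[C:1]([C:9](C)=[O:7])=[C:5]=[O:10].C[CH:4]=[O:3]>>CC(=O)[C:1]1=[C:9](C)[O:7][C@@H:4](C)[O:3][C:5]1=[O:10]`. As drawn, from left to right, this step is a [4+2] cycloaddition of an alpha-oxoketene with a carbonyl compound to a 1,3-dioxin-4-one.

What do you find at C1 in the left-hand molecule? Three things are attached to it: an acetyl group with no labels on it, a second acetyl group whose carbonyl carbon is C9, and a double bond to C5. C9 bears a methyl group and a double bond to O7. C5 is the central carbon of the ketene unit, with one double bond to C1 and another to O10, and it bears no further group. C1 bears no hydrogen.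

And the partner? It is acetaldehyde. Its carbonyl carbon C4 carries a methyl group and a hydrogen, and it is double-bonded to O3.

Which bonds change between these two molecules? Two bonds form. O7-C4 joins the acetyl oxygen to the aldehyde carbon, and C5-O3 joins the ketene carbon to the aldehyde oxygen. In the same step O7-C9 drops to a single bond, C1-C5 drops to a single bond and C4-O3 drops to a single bond, while C9-C1 rises to a double bond.

What is new in the product, then? You now have a six-membered ring of C1, C9, O7, C4, O3 and C5, with a carbon-carbon double bond in it. C4 bears two ring oxygens, its methyl group and its hydrogen, and the drawing gives it a defined configuration. C5 is now a ring carbonyl carbon bonded to O3. The unlabelled acetyl group stays on C1.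

The geometries come from B3LYP-D3(BJ)/def2-SVP; the barriers, electronic energies in the gas phase, count from the complex of the two partners. Counted from the separated molecules this step's barrier at B3LYP/def2-SVP is 6.7 kcal/mol: the two first bind to a complex 4.2 kcal/mol below them, and it is from that complex that the climb to the saddle point starts; so the barriers here count from it. The depth of the complex is no sharp number here: in a double-zeta basis close partners borrow each other's basis functions, and that lowers both the complex and the transition state by a few kcal/mol against the separated molecules. This step's barrier reads 10.9 kcal/mol at B3LYP/def2-SVP and 9.6 kcal/mol at B3LYP-D3(BJ)/def2-SVP, a move by -1.3 kcal/mol. The class's own record, 248 steps computed alike: a median move of -0.7 kcal/mol, eight of ten from -1.7 kcal/mol to +1.4 kcal/mol: this step lies inside that span. The barrier at B3LYP/def2-SVP with the class's median added came within 2.1 kcal/mol of the barrier at B3LYP-D3(BJ)/def2-SVP in eight of ten or more of these steps: allow for as much on a next step of the class. For this step too the sum came within the allowance: 10.2 kcal/mol, 0.6 kcal/mol from its barrier at B3LYP-D3(BJ)/def2-SVP; taken as it is, the barrier at B3LYP/def2-SVP misses that at B3LYP-D3(BJ)/def2-SVP by 1.3 kcal/mol; this step is itself among the 248 steps counted.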